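What sits on the reacting atoms of `O=[S:6]1(=O)[CH2:4][CH:8]=[CH:3][C@@H:9]1C1CCC1>>O=[S:6]=O.C1CC(/[CH:9]=[CH:3]/[CH:8]=[CH2:4])C1`? S6 carries two oxygen atoms, C4 carries two hydrogens, and C9 carries one hydrogen and a cyclobutyl group.

As drawn, from left to right, this step is a cheletropic loss of sulfur dioxide from a 3-sulfolene to a diene.

What is the molecule on the left? In `O=[S:6]1(=O)[CH2:4][CH:8]=[CH:3][C@@H:9]1C1CCC1` a five-membered ring runs through S6, C4, C8, C3 and C9, with a double bond between C8 and C3. C9 is the one stereocentre drawn.

What stands on the right? There are two molecules: sulfur dioxide, `O=[S:6]=O`, which holds S6 and the two oxygen atoms, and the open-chain diene `C=C/C=C/C1CCC1`.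

Which bonds are gone? C4-S6 breaks and C9-S6 breaks in the same step, and the ring opens.

Which bonds are new? No pair of atoms gains a bond where none was drawn. C4-C8 rises to a double bond, C3-C9 rises to a double bond, and C8-C3 drops to a single bond.

How is the diene drawn at its reacting atoms? C4 is its methylene end. C3-C9 is drawn trans, with the cyclobutyl group and C8 on opposite sides.

The geometries come from B3LYP-D3(BJ)/def2-SVP and stay the same at both levels; electronic energies in the gas phase are used throughout; a reaction energy is the difference between the separate, relaxed molecules of the two sides.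

This step's reaction energy reads -1.1 kcal/mol at B3LYP/def2-SVP and 8.4 kcal/mol at B3LYP-D3(BJ)/def2-SVP: a shift of +9.5 kcal/mol; the two levels give the reaction energy opposite signs.

In this class, with 493 steps counted, the shift has its median at +7.6 kcal/mol; +6.3 kcal/mol to +10.1 kcal/mol holds eight of ten; this step, one of those counted, lies inside that span.

Given a further step of the class, add 7.6 kcal/mol to the value at B3LYP/def2-SVP, and the result estimates that step's reaction energy at B3LYP-D3(BJ)/def2-SVP, allowing 2.5 kcal/mol, as far as that span reaches from the median; the margin is on the shift between the two levels alone, not on how accurate either level is.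

For this step the rule yields -1.1 kcal/mol plus 7.6 kcal/mol, that is 6.5 kcal/mol; the calculation at B3LYP-D3(BJ)/def2-SVP has 8.4 kcal/mol, a gap of 1.9 kcal/mol, inside the margin. B3LYP-D3(BJ)/def2-SVP puts this step's reaction energy too low: on the same geometries ωB97M-V/def2-TZVP gives +17.1 kcal/mol.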